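`CCC/[C:4]([C:2](C)=[O:9])=[C:5](\C)[CH3:6]`

Carbon C4 of the reactant bears a propyl group and an acetyl group, whose carbonyl carbon is C2 and whose oxygen is O9; its double-bond partner C5 bears two methyl groups, one of them C6, and H6 is one of the hydrogens on C6. As drawn, the reaction is `CCC/[C:4]([C:2](C)=[O:9])=[C:5](\C)[CH3:6]>>CCC/[C:4](=[C:2](\C)[OH:9])[C:5](C)=[CH2:6]`. The step drawn here, read from left to right, is a [1,5] sigmatropic shift of hydrogen from a methyl group, cis to the carbonyl group, to the oxygen of an enone or enal, giving a dienol. The H6-O9 bond forms and the H6-C6 bond breaks. C6-C5 rises to a double bond, C4-C2 rises to a double bond, C5-C4 drops to a single bond and C2-O9 drops to a single bond. In the product, O9 bears the former H6 as a hydroxyl group, C2 keeps its methyl group, and C5 keeps one methyl group beside the methylene end C6.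

From the structures one would expect the step to cost energy, because a carbon-oxygen double bond should be much stronger than the carbon-carbon double bond that replaces it. The forecaster reasoned that the conjugation of the dienol would replace the enone conjugation lost. It reasoned, mistakenly, that moving one double bond out to a terminal methylene should soften the cost further; in fact a less substituted double bond is normally less stable. The forecaster expected the step to be uphill by less than the conversion of a plain ketone into its enol. The forecaster reasoned that the barrier should come from a hydrogen shared between C6 and O9 with imperfect orbital overlap. It judged that the alkyl groups on C4 and C5 would lend some stabilisation to the polarised framework.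

A barrier for this saddle point is a number only once its terms are named. Unless something else is named, an energy here is an electronic energy at ωB97M-V/def2-TZVP on geometries from B3LYP-D3(BJ)/def2-SVP in the gas phase and a barrier is counted from the reactant at its lowest located minimum. For the saddle point of this shift, the calculation arrives at a 29.9 kcal/mol barrier above the reactant at its lowest located minimum, in electronic energy at ωB97M-V/def2-TZVP//B3LYP-D3(BJ)/def2-SVP in the gas phase. The blind forecast of 32.0 kcal/mol for the barrier in electronic energy above the reactant at its lowest located minimum at ωB97M-V/def2-TZVP//B3LYP-D3(BJ)/def2-SVP in the gas phase was 2.1 kcal/mol too high.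

Keeping the structures fixed, the calculation can change the level alone. One set of structures, the saddle point and the minima on both sides as optimised at B3LYP-D3(BJ)/def2-SVP, gives a barrier in electronic energy above the reactant at its lowest located minimum in the gas phase of 26.8 kcal/mol at B3LYP-D3(BJ)/def2-SVP, 30.5 kcal/mol at B3LYP-D3(BJ)/6-31G(d), 29.8 kcal/mol at M06-2X/6-311+G(d,p), 28.6 kcal/mol at ωB97X-D/def2-SVP and 29.9 kcal/mol at ωB97M-V/def2-TZVP. The comparison runs against the level of the geometries. Taking the levels one at a time, set against B3LYP-D3(BJ)/def2-SVP, B3LYP-D3(BJ)/6-31G(d)//B3LYP-D3(BJ)/def2-SVP raises the barrier, counted from the reactant at its lowest located minimum, by 3.7 kcal/mol; both barriers are in electronic energy in the gas phase. Next, set against B3LYP-D3(BJ)/def2-SVP, M06-2X/6-311+G(d,p)//B3LYP-D3(BJ)/def2-SVP raises the barrier, counted from the reactant at its lowest located minimum, by 3.0 kcal/mol; both barriers are in electronic energy in the gas phase. Finally, set against B3LYP-D3(BJ)/def2-SVP, ωB97X-D/def2-SVP//B3LYP-D3(BJ)/def2-SVP raises the barrier, counted from the reactant at its lowest located minimum, by 1.8 kcal/mol; both barriers are in electronic energy in the gas phase.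

The remaining question is where the step leads. The step has a reaction energy of 10.0 kcal/mol between the minima at the two ends of the path, in electronic energy at ωB97M-V/def2-TZVP//B3LYP-D3(BJ)/def2-SVP in the gas phase. The path also carries a reaction energy of 10.7 kcal/mol between the minima at the two ends of the path, in electronic energy at B3LYP-D3(BJ)/def2-SVP in the gas phase. The step further shows a reaction energy of 10.1 kcal/mol between the reactant and the product, each at its lowest located minimum, in electronic energy at ωB97M-V/def2-TZVP//B3LYP-D3(BJ)/def2-SVP in the gas phase. The blind forecast of 9.0 kcal/mol for the reaction energy in electronic energy between the reactant and the product, each at its lowest located minimum at ωB97M-V/def2-TZVP//B3LYP-D3(BJ)/def2-SVP in the gas phase was 1.1 kcal/mol too low, which counts as a hit.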